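Which bonds have to be made and broken in `C/[N+:7]([CH2-:3])=[CH:9]/[C:5](C)=O.[CH:6]#[CH:8]>>C[N:7]1[CH2:3][CH:8]=[CH:6][C@@H:9]1[C:5](C)=O`, and what barrier does the step have?

As drawn, from left to right, this step is a 1,3-dipolar cycloaddition of an azomethine ylide to an alkyne.

Two bonds have to be made, C9-C6 and C3-C8, and the drawing shows none that breaks outright. In the ylide, N7 carries a methyl group and the formal positive charge, with a double bond to C9. C3 is a methylene end with the formal negative charge. C9 bears one hydrogen and the acetyl group, bonded through its carbonyl carbon C5. The alkyne is acetylene, with one hydrogen on each of C6 and C8, and C6-C8 drops to a double bond in the product, while N7-C9 drops to a single bond. That product is a five-membered ring of N7, C3, C8, C6 and C9, in which N7 is neutral and C9 is a stereocentre.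

Nothing was optimised in a solvent model: the gas-phase geometries are kept, and the energy in such a model is computed on them as they are; barriers are heights above the separated molecules; the level is B3LYP-D3(BJ)/def2-SVP throughout, and the kind of energy is electronic. For this step the calculation gives a barrier of 2.9 kcal/mol in the gas phase and of 4.4 kcal/mol in a conductor-like polarizable continuum model of toluene, a shift of +1.5 kcal/mol with the change of medium. Across the 142 steps counted in this class, the same change of medium shifts the barrier by +1.4 kcal/mol in the median, and by +1.0 kcal/mol to +1.7 kcal/mol in eight of ten; this step is one of the counted; it lies within that span. As for a further step of this class, the class's rule gives that step's barrier in the conductor-like model of toluene as the one in the gas phase plus 1.4 kcal/mol, in most cases within 0.4 kcal/mol, the farthest that the span runs from its median; such a margin leaves the continuum model's own error aside. With this step's own numbers the rule reads 2.9 kcal/mol plus 1.4 kcal/mol, or 4.3 kcal/mol; in the conductor-like model of toluene the calculation finds 4.4 kcal/mol, a distance of 0.1 kcal/mol, inside the margin; the barrier in the gas phase, left as it is, lies 1.5 kcal/mol from the value computed in the conductor-like model of toluene.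

How often such an estimate holds was counted on some computed cases of the class; for further cases it may hold less often.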